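Two molecules meet, `[CH:7]#[N+:2][CH2-:3]` and `CCOC(=O)/[CH:4]=[CH:1]/C`, and they can join in two ways. One is a chain of three atoms, C7 bonded to N2 and N2 to C3, with a positive charge on N2 and a negative charge on C3. Its ends, C7 and C3, are the atoms that take new partners. The other carries the ester group on C4 and the methyl group on C1, with C1-C4 as its double bond. Each end of the chain can go to either carbon of that double bond, and the fork lies in the pairing.

Path 1 is drawn as `[CH:7]#[N+:2][CH2-:3].CCOC(=O)/[CH:4]=[CH:1]/C>>CCOC(=O)[C@H:4]1[CH2:3][N:2]=[CH:7][C@@H:1]1C`. C7-C1 forms, C3-C4 forms, C7-N2 drops from a triple to a double bond, and C1-C4 drops to a single bond. The product, `CCOC(=O)[C@H:4]1[CH2:3][N:2]=[CH:7][C@@H:1]1C`, has the methylene end C3 bonded to the carbon that bears the ester group. Path 2 is drawn as `[CH:7]#[N+:2][CH2-:3].CCOC(=O)/[CH:4]=[CH:1]/C>>CCOC(=O)[C@H:4]1[CH:7]=[N:2][CH2:3][C@@H:1]1C`. Here C7-C4 forms, C3-C1 forms, C7-N2 drops from a triple to a double bond, and C4-C1 drops to a single bond. In its product, `CCOC(=O)[C@H:4]1[CH:7]=[N:2][CH2:3][C@@H:1]1C`, C7 is bonded to the carbon that bears the ester group. Both products are five-membered rings with one nitrogen in the ring.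

Three things are open. How long are the new bonds at each transition state, and how far have they come? How high is each barrier? And what sets the two transition states apart?

Start with path 1, where C7 meets C1 and C3 meets C4. C3-C4 at the transition state of path 1, 2.68 Å, is longer than C7-C1, 2.28 Å. How far have these two bonds come on the way to the product? The bond orders are of Wiberg's kind, in the IAO basis, at B3LYP-D3(BJ)/def2-SVP, and the two forming bonds have made 23% of their change in bond order on average at the transition state of path 1.

Path 2 pairs the atoms the other way round, C7 with C4 and C3 with C1. C3-C1 at the transition state of path 2, 2.36 Å, is shorter than C7-C4, 2.49 Å. On the same measure, the two forming bonds have made 24% of their change in bond order on average at the transition state of path 2.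

With both saddle points in view, the next question is the height of each. The level is ωB97M-V/def2-TZVP//B3LYP-D3(BJ)/def2-SVP in the gas phase and the energies are given in electronic energy, unless something else is named; a barrier is counted from the separated molecules. In the calculation, from path 1 to path 2 the barrier in electronic energy above the separated molecules at ωB97M-V/def2-TZVP//B3LYP-D3(BJ)/def2-SVP in the gas phase goes up by 1.9 kcal/mol, from 2.9 kcal/mol to 4.8 kcal/mol. Path 1 is favoured over path 2, of the paths computed.

What sets the two transition states apart? As for position along the path, the transition state is early in both paths. Does the share of bond change differ between them? The mean share of their change in bond order that the two forming bonds have made at the transition state of path 1, 23%, and that at the transition state of path 2, 24%, are about the same. How evenly do the two new bonds form in each? The synchronicity at the transition state of path 2, 0.82, is larger than that at the transition state of path 1, 0.74.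

Then the products of the two paths. The reaction energy in electronic energy between the separate, relaxed molecules of the two sides at ωB97M-V/def2-TZVP//B3LYP-D3(BJ)/def2-SVP in the gas phase on path 1, -74.0 kcal/mol, and that on path 2, -73.3 kcal/mol, are about the same.

A second pair of barrier values remains, from the method that supplied the geometries. The barrier in electronic energy above the separated molecules at B3LYP-D3(BJ)/def2-SVP in the gas phase on path 1, 0.3 kcal/mol, is lower than that on path 2, 2.1 kcal/mol.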